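A: Start with what sits on the reacting atoms in `F[C:5](=[CH2:7])/[CH:4]=[CH:2]/CCC/[CH:8]=[CH:3]/Cl>>F[C:5]1=[CH:4][C@@H:2]2CCC[C@@H:8]2[C@@H:3](Cl)[CH2:7]1`. C5 carries the fluorine and is joined to C7, a bare methylene end. C4 stands between C5 and C2. C3 carries the chlorine, and its neighbour C8 is linked to C2 by a chain of three methylene carbons.

B: As drawn, from left to right, this step is an intramolecular Diels-Alder reaction.

A: C7-C3 and C2-C8 are the two bonds that form. C5-C4 rises to a double bond, while C7-C5, C4-C2 and C3-C8 each drop to a single bond. The drawn product holds a six-membered ring fused to a five-membered ring.

B: What would one expect from the structures alone?

A: The forecaster expected both bonds to close in a single stage with no intermediate. It reasoned that the tether would keep C2 and C8 close, so C2-C8 should change before C7-C3. The forecaster argued that chlorine could stabilize partial radical or negative character left on C3, which should let C7-C3 lag. The forecaster judged that neither alkene was strongly activated, so the driving force should be modest and the tether should lower the barrier somewhat. It expected the transition state to lie roughly midway between reactant and product.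

B: Now the path. What follows is electronic energy at B3LYP-D3(BJ)/def2-SVP in the gas phase, with each barrier counted from the minimum at the reactant end of the path, wherever nothing else is named. The bond orders are of Wiberg's kind, in the IAO basis.

A: Take the distances C7-C3 and C2-C8. 3% into the stretch of the path in which the bonds change, the electronic energy at B3LYP-D3(BJ)/def2-SVP in the gas phase stands at 11.6 kcal/mol above the minimum at the reactant end of the path; C7-C3 is 2.68 Å long (bond order 0.06), C2-C8 is 2.65 Å long (0.05).

B: Where does the transition state lie?

A: The transition state is reached at 45% of the stretch of the path in which the bonds change. The blind forecast that the transition state would be central does not hold: judged by how far the bond changes have come at the transition state, 36% on average (under 40% early, over 60% late), the transition state is early; the per cent of the stretch says where it lies on the way, which is another measure.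

B: How high is that saddle point?

A: The climb comes out as a barrier that comes to 28.6 kcal/mol above the minimum at the reactant end of the path, in electronic energy at ωB97M-V/def2-TZVP//B3LYP-D3(BJ)/def2-SVP in the gas phase. Beside it stands a barrier that comes to 23.6 kcal/mol above the minimum at the reactant end of the path, in electronic energy at B3LYP-D3(BJ)/def2-SVP in the gas phase. The blind forecast of 24.0 kcal/mol for the barrier in electronic energy above the minimum at the reactant end of the path at B3LYP-D3(BJ)/def2-SVP in the gas phase turned out 0.4 kcal/mol too high, which counts as a hit.

B: Do C2-C8 and C7-C3 change one after the other?

A: At the transition state, C7-C3 and C2-C8 are about equally far along. The blind forecast that C2-C8 would change before C7-C3 along the path stays open: the calculation does not settle it.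

B: How many stages does the path have?

A: The forecast that the path would run in one stage holds: the path has a single stage.

B: And C7-C3 and C2-C8 beyond the barrier?

A: 98% into the stretch of the path in which the bonds change, the electronic energy at B3LYP-D3(BJ)/def2-SVP in the gas phase stands at 19.2 kcal/mol below the minimum at the reactant end of the path; C7-C3 is 1.62 Å long (bond order 0.96), C2-C8 is 1.75 Å long (0.90). From the point at 98% of that stretch the energy has 19.9 kcal/mol yet to fall to the minimum at the product end of the path. The calculation gives a reaction energy of -39.1 kcal/mol between the minima at the two ends of the path, in electronic energy at B3LYP-D3(BJ)/def2-SVP in the gas phase. At this level, the driving force is larger than the modest one the forecaster expected.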